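Which bonds have to be made and broken in `C/[C:8](CC#N)=[S+:9]\[O-:2].c1coc([C:4]#[CH:6])n1>>C[C@:8]1(CC#N)[S:9][O:2][CH:6]=[C:4]1c1ncco1`, and what barrier belongs to this step?

The bonds to be made are C8-C4 and O2-C6; the bonds to be cut back are C8-S9, which drops to a single bond, and C4-C6, which goes from triple to double. As drawn, from left to right, this step is a 1,3-dipolar cycloaddition of a sulfine (a thiocarbonyl oxide) to an alkyne.

In the sulfine `C/[C:8](CC#N)=[S+:9]\[O-:2]`, C8 carries a methyl group and a cyanomethyl group and is double-bonded to S9, and S9 is bonded in turn to O2. S9 bears the formal positive charge and O2 the formal negative charge. The chain C8, S9, O2 is the three-atom partner, with C8 and O2 as its two ends. The cyano group stands one methylene away from C8, outside the bonds that change.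

The alkyne `c1coc([C:4]#[CH:6])n1` supplies the two-atom partner. Its terminal carbon C6 carries a hydrogen, and C4 carries the oxazole ring, attached through the ring carbon that lies between the ring oxygen and the ring nitrogen.

As drawn, C8 pairs with C4, the carbon bearing the oxazole, and O2 pairs with C6, the carbon bearing hydrogen. At the transition state the reacting atoms C8, S9, O2, C6 and C4 form a ring of five atoms.

The product `C[C@:8]1(CC#N)[S:9][O:2][CH:6]=[C:4]1c1ncco1` has a new five-membered ring with sulfur and oxygen adjacent and the formal charges gone. C8 is now a stereocentre bearing the methyl group, the cyanomethyl group, S9 and C4; C6 bears O2 and its hydrogen; C4 bears the oxazole ring.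

Barriers from the separated molecules, in electronic energy, in the gas phase, on geometries optimised at B3LYP-D3(BJ)/def2-SVP. 20.7 kcal/mol at M06-2X/def2-TZVP, 19.7 kcal/mol at ωB97M-V/def2-TZVP: this step's barrier moves by -1.0 kcal/mol between the two. The class's own record, 511 steps computed alike: a median move of -0.5 kcal/mol, eight of ten from -1.1 kcal/mol to +0.2 kcal/mol: this step lies inside that span. Between M06-2X/def2-TZVP and ωB97M-V/def2-TZVP the class's median move is small, -0.5 kcal/mol: on a next step of this class computed alike it is the allowance that counts: 0.7 kcal/mol around the barrier at M06-2X/def2-TZVP with the median added, as in eight of ten or more of these steps. Held against this step: the sum, 20.2 kcal/mol, lies 0.5 kcal/mol from the barrier at ωB97M-V/def2-TZVP, 19.7 kcal/mol: inside the allowance.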